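What could the forecaster see, and what not? It had the structures of the two partners and the bonds that change, and it had no number of any kind. The reaction as drawn is `S=c1n([cH:6][n:7]c2n1nc(-c1ccc(Br)cc1)n2)C.CNC(=O)[CH2:8][Cl:2]>>c1cc(ccc1-c1nn2c(=S)n([cH:6][n+:7]([CH2:8]C(NC)=O)c2n1)C)Br.[Cl-:2]`. As drawn, the step is a substitution of halide by a pyridine-type ring nitrogen. On the left stand two neutral molecules, the substrate and the chloroacetamide. On the right stand a cation, with the methylene carbon C8 bonded to the ring atom N7, and a chloride anion. So N7-C8 forms and C8-Cl2 breaks. What has to be known beyond that? Two things: how high the barrier is, and how long the two changing bonds are at the transition state. A drawing gives neither.

The forecaster judged N7 to be a poor nucleophile in an electron-poor fused ring system. The forecaster argued that two neutral partners would have to pay for separating charge, with only the attraction inside the developing ion pair to offset the cost. The forecaster thought the positive charge could spread over the bicycle and give some relief. It reasoned that the carbonyl next to C8 should activate that carbon. The amide hydrogen might also lean toward the departing chloride and help it leave. These effects were thought to lower the barrier somewhat, but the forecaster concluded that the cost of charge separation would remain. The forecaster inferred that the weak nucleophile and the need to build ionic character would push the transition state toward the product side. It expected C8-Cl2 to be greatly stretched and N7-C8 to be fairly advanced.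

Where do the numbers that can test this come from? The origin of both geometries and energies is OrbMol v2, a neural network potential. Counting starts at the two partners' complex, with gas-phase free energy (298 K and 1 atm, low modes treated after Grimme), unless said otherwise.

How high is the climb? The computation finds a barrier of 41.3 kcal/mol. The blind forecast of 30.0 kcal/mol for the barrier lies 11.3 kcal/mol under the calculated value. The path started from one initial conformer.

How are N7, C8 and Cl2 arranged at the saddle point? The computed structure has an angle N7-C8-Cl2 of 172° at the transition state.

What can be said about charge and bonding there? Wiberg bond orders and charges were taken from GFN2-xTB. The substrate has given up charge at the saddle point, and the chloroacetamide has taken up charge at the saddle point. The two changing bonds appear as N7-C8 with a bond order of 0.45 at the transition state and C8-Cl2 with a bond order of 0.41. Within the ring there is C6-N7 with a bond order of 1.51.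

The lengths remain. The pictures on either side give C8-Cl2 measuring 1.78 Å at the path's reactant end and N7-C8 at 1.47 Å at the path's product end. The forming bond comes out as N7-C8 at 1.86 Å at the transition state. The guess of 1.98 Å for N7-C8 is 0.12 Å longer than the calculated value. For the bond to chlorine, the computed structure has C8-Cl2 of length 2.45 Å in the transition state. The forecast of 2.35 Å for C8-Cl2 is 0.10 Å shorter than the calculated value. The potential imitates ωB97M-V with def2-TZVPD.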